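`CC(C)C[C:5]#[C:1][C@H:8](C)[O:9][S:3]C`

The ring: five atoms, C5, C1, C8, O9 and S3, close up at the transition state. The reaction as drawn is `CC(C)C[C:5]#[C:1][C@H:8](C)[O:9][S:3]C>>CC(C)C[C:5]([S@:3](C)=[O:9])=[C:1]=[CH:8]C`. As drawn, from left to right, this step is a [2,3]-sigmatropic rearrangement of a propargylic sulfenate to an allenyl sulfoxide.

Reading the left side: S3 carries a methyl group and is bonded to O9, O9 sits on C8, C8 carries a methyl group and a hydrogen and is joined to C1, and C1 is triply bonded to C5, which carries the isobutyl group. Reading the right side: C5-S3 forms and C8-O9 breaks. C1-C8 rises to a double bond, O9-S3 rises to a double bond, and C5-C1, drawn triple on the left, is drawn double on the right. The stereocentre drawn at C8 on the left has its counterpart at S3 on the right.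

Now the question for these notes. How high is the saddle point between these two ends, and is that one number or several? How far apart do the numbers stand when the kind of energy changes, and when the level changes?

Convention, once: unless something else is named, barriers are counted from the reactant at its lowest located minimum and given in electronic energy, in the gas phase, at ωB97M-V/def2-TZVP//B3LYP-D3(BJ)/def2-SVP. On that footing the step has a barrier of 23.0 kcal/mol at ωB97M-V/def2-TZVP//B3LYP-D3(BJ)/def2-SVP in the gas phase, in electronic energy, above the reactant at its lowest located minimum.

Keep the same saddle point and go through the kinds of energy. Zero-point energy comes next, and the step then has a barrier of 21.2 kcal/mol at ωB97M-V/def2-TZVP//B3LYP-D3(BJ)/def2-SVP in the gas phase, in electronic energy with zero-point energy, above the reactant at its lowest located minimum.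

Note for later: the enthalpy of activation is the enthalpy difference between the transition state and the reactant, with zero-point and thermal energy counted at both.

That kind of energy gives a barrier of 21.1 kcal/mol at ωB97M-V/def2-TZVP//B3LYP-D3(BJ)/def2-SVP in the gas phase, in enthalpy, above the reactant at its lowest located minimum. Free energy gives a barrier of 21.4 kcal/mol at ωB97M-V/def2-TZVP//B3LYP-D3(BJ)/def2-SVP in the gas phase, in free energy (harmonic, 1 atm), above the reactant at its lowest located minimum. Treating the low modes after Grimme gives a barrier of 21.3 kcal/mol at ωB97M-V/def2-TZVP//B3LYP-D3(BJ)/def2-SVP in the gas phase, in free energy (low modes after Grimme, 1 atm), above the reactant at its lowest located minimum. Then the standard state: the Grimme treatment gives a barrier of 21.3 kcal/mol at ωB97M-V/def2-TZVP//B3LYP-D3(BJ)/def2-SVP in the gas phase, in free energy (low modes after Grimme, 1 M), above the reactant at its lowest located minimum.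

Next, hold the structures still and swap the method. With the saddle point and the minima on both sides kept as optimised at B3LYP-D3(BJ)/def2-SVP, the barrier in electronic energy above the reactant at its lowest located minimum in the gas phase comes to 21.8 kcal/mol at B3LYP-D3(BJ)/def2-SVP, 21.7 kcal/mol at B3LYP/6-31G(d), 26.0 kcal/mol at ωB97X-D/6-311+G(d,p), 28.7 kcal/mol at ωB97X-D/def2-SVP and 23.0 kcal/mol at ωB97M-V/def2-TZVP.

Now against the level of the geometries. Going from B3LYP-D3(BJ)/def2-SVP to ωB97X-D/6-311+G(d,p)//B3LYP-D3(BJ)/def2-SVP, in electronic energy in the gas phase, raises the barrier, counted from the reactant at its lowest located minimum, by 4.2 kcal/mol. Going from B3LYP-D3(BJ)/def2-SVP to ωB97X-D/def2-SVP//B3LYP-D3(BJ)/def2-SVP, in electronic energy in the gas phase, raises the barrier, counted from the reactant at its lowest located minimum, by 6.9 kcal/mol.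

Continuum solvent goes last. The barrier, counted from the reactant at its lowest located minimum, moves by 0.1 kcal/mol on the way from the gas phase into the SMD (solvation model based on density) continuum model of toluene, at B3LYP-D3(BJ)/def2-SVP, in electronic energy: the two values count as about the same, and the barrier, counted from the reactant at its lowest located minimum, moves by 0.4 kcal/mol on the way from the gas phase into the SMD (solvation model based on density) continuum model of acetonitrile, at B3LYP-D3(BJ)/def2-SVP, in electronic energy: the two values count as about the same.

And where does the step lead? The step has a 9.3 kcal/mol reaction energy at B3LYP-D3(BJ)/def2-SVP in the gas phase, in electronic energy, between the minima at the two ends of the path. The step has a 0.5 kcal/mol reaction energy at ωB97M-V/def2-TZVP//B3LYP-D3(BJ)/def2-SVP in the gas phase, in electronic energy, between the minima at the two ends of the path.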